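`Cc1ccnc(N([C@@H](c2ccccc2)c2ccc3cccnc3c2O)[C:2](=[O:4])[O:7][C:9](C)(C)[CH3:6])c1`

Three bonds are made or broken here, O4-H6, O7-C9 and C6-H6, and the labelled reaction carries their atoms: `Cc1ccnc(N([C@@H](c2ccccc2)c2ccc3cccnc3c2O)[C:2](=[O:4])[O:7][C:9](C)(C)[CH3:6])c1>>Cc1ccnc(N([C@@H](c2ccccc2)c2ccc3cccnc3c2O)[C:2]([OH:4])=[O:7])c1.C[C:9](C)=[CH2:6]`. Read left to right, the step is a loss of isobutene from a tert-butyl carbamate. O4-H6 forms, while O7-C9 and C6-H6 break. C2 is the carbonyl carbon of the carbamate: it bears O4 by a double bond, O7 by a single bond, and a nitrogen atom that also holds a methylpyridine ring and a stereogenic carbon with a phenyl group and a hydroxyquinoline ring. O7 links C2 to C9, the quaternary carbon of the tert-butyl group, and C9 bears two unlabelled methyl groups besides C6. C6 is a third methyl carbon, and H6 is one of its three hydrogens. H6 changes partner, from C6 to O4. In the products, O4 and H6 make up the hydroxyl group of a carbamic acid, and C9 and C6 are the two carbons of the double bond of isobutene. As drawn, C2-O4 falls to a single bond, C2-O7 turns into a double bond, and C9-C6 becomes double. The hydroxyl group on the quinoline ring keeps its hydrogen in the drawn product.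

What lengths do the two bonds to be broken have on the left of the arrow? The calculation places O7-C9 at 1.46 Å at the start of the path and C6-H6 at 1.09 Å in the path's first minimum. How long are all three bonds at the saddle point, and where does H6 stand between C6 and O4? The optimised geometry shows O4-H6 measuring 1.35 Å and O7-C9 at 2.14 Å and C6-H6 at 1.28 Å in the transition structure. For comparison, the hydroxyl group of the carbamic acid has an O4-H6 distance of 0.98 Å at the product end of the path.

A second measure of each bond is needed, and GFN2-xTB gave the bond orders, of Wiberg's kind. For the three bonds that form or break, the computed structure has a bond order of 0.31 for O4-H6 in the transition structure, a bond order of 0.23 for O7-C9 and a bond order of 0.51 for C6-H6. What values do the bonds around C2 take, and the bond between C9 and C6? Around C2 the calculation returns a bond order of 1.32 for C2-O4 and a bond order of 1.44 for C2-O7. The alkene unit has a bond order of 1.37 for C9-C6.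

How high does the barrier lie, and where does the step end? Energies come next, and barriers count from the starting minimum, in gas-phase free energy (low modes after Grimme, 1 atm and 298 K). The origin of both geometries and energies is a neural network potential, OrbMol v2. The potential was fitted to ωB97M-V in def2-TZVPD. A small network taught on like steps at the potential's target DFT level adjusted the electronic energies and left the geometries unchanged. This step has a barrier of 38.1 kcal/mol. It closes with a 10.3 kcal/mol reaction energy from start to end of the path, the products staying together as one complex. A single starting conformer underlies the barrier. The correction enters the electronic energy only, and the thermal terms are the potential's own.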